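`C[C:4](=[CH2:2])[C:1](c1ccco1)=[N+:7]=[N-:5]`

Which bonds have to be made and broken among C1, C2, C4, N5 and N7 in `C[C:4](=[CH2:2])[C:1](c1ccco1)=[N+:7]=[N-:5]>>C[C:4]1=[C:1](c2ccco2)[N:7]=[N:5][CH2:2]1`? As drawn, from left to right, this step is a 1,5-electrocyclisation of a vinyldiazo compound to a 3H-pyrazole. The one new bond is C2-N5, and it closes the ring. As drawn, no bond is lost outright; the other changes are changes of bond multiplicity. C2-C4 drops to a single bond, and C4-C1 rises to a double bond. The link from C1 to N7 is drawn double on the left and single on the right. The reactant `[CH2:2]=[C:4](C)[C:1](=[N+:7]=[N-:5])c1ccco1` is an open chain: the terminal methylene carbon C2 is double-bonded to C4, C4 is bonded to C1, and C1 carries the diazo group, with a formal positive charge on N7 and a formal negative charge on the terminal N5. The product `C[C:4]1=[C:1](c2ccco2)[N:7]=[N:5][CH2:2]1` carries no formal charges. It holds a five-membered ring of three carbons and two nitrogens. At the reacting atoms, C4 bears a methyl group, and C1 bears a furan ring, bound through the carbon next to the ring oxygen. C2 bears two hydrogens, and N5 and N7 bear no substituent. The two levels differ in how the energy is computed, not in the structures: the geometries are those of B3LYP-D3(BJ)/def2-SVP; electronic energies in the gas phase are used throughout; reaction energies are differences between the reactant and the product, each at its lowest located minimum. At M06-2X/def2-TZVP this step's reaction energy is -14.2 kcal/mol; at ωB97M-V/def2-TZVP it is -17.9 kcal/mol, a shift of -3.7 kcal/mol. Over 97 counted steps of this class, the median shift is -3.8 kcal/mol and eight of ten fall between -4.5 kcal/mol and -3.5 kcal/mol; this step is among those counted and lies inside that span. For a further step of this class, take 3.8 kcal/mol off the value at M06-2X/def2-TZVP, and the result estimates that step's reaction energy at ωB97M-V/def2-TZVP, usually to within 0.7 kcal/mol (how far that span reaches from its median); such a margin covers the move from one level to the other and says nothing of the error left at the second. Applied to this step, the rule turns -14.2 kcal/mol into -18.0 kcal/mol (less 3.8 kcal/mol); the value computed at ωB97M-V/def2-TZVP is -17.9 kcal/mol, 0.1 kcal/mol away, inside the margin.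

How often such an estimate holds was counted on some computed cases of the class; for further cases it may hold less often.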